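How high is the barrier in `C[S@:7]([CH2:8][CH:1]=[CH2:6])=[N:2]S(=O)(=O)CC#N>>C[S:7][N:2](S(=O)(=O)CC#N)[CH2:6][CH:1]=[CH2:8]`, and what does its transition state look like?

Good question, and it helps to begin with what the forecaster could see, and what not. It had the two structures, the bonds that change, the level, the medium and the questions. It had no number from the calculation. So let us read the drawing together.

On the left, S7 carries a methyl group, a double bond to N2 and an allyl chain attached through C8. C8 is joined to C1, and C1 is double-bonded to the terminal carbon C6. N2 bears a sulfonyl group, and that sulfonyl group carries a cyanomethyl arm. On the right, S7 still has its methyl group but now has a single bond to N2, and the allyl chain hangs on N2 through C6. So C6-N2 forms and C8-S7 breaks. Along the chain, C1-C8 rises to a double bond and C6-C1 drops to a single bond.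

The step drawn here, read from left to right, is a [2,3] rearrangement of an allyl sulfilimine to an N-allyl sulfenamide.

Now follow the reasoning from the structures alone. The forecaster reasoned that a polarized sulfur-nitrogen double bond would give way to an ordinary single bond and a new carbon-nitrogen bond, at the cost of a weak carbon-sulfur bond. It concluded that the step should clearly release energy. By that argument the transition state should come early. The forecaster judged that the sulfonyl group would draw electron density from nitrogen and make it a weaker nucleophile. That should raise the barrier somewhat, yet the same group should also stabilize the charge already on nitrogen. The forecaster expected only a small net effect from these two influences. The forecaster guessed a single value for the barrier. For the geometry it expected C8-S7 to be moderately stretched and C6-N2 to be still long, and it guessed a distance for each.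

Let us turn to the calculation, beginning with a convention: unless something else is named, barriers are counted from the minimum at the reactant end of the path and given in enthalpy, in the gas phase, at ωB97M-V/def2-TZVP//B3LYP-D3(BJ)/def2-SVP. The calculation gives a 21.3 kcal/mol barrier above the minimum at the reactant end of the path, in enthalpy at ωB97M-V/def2-TZVP//B3LYP-D3(BJ)/def2-SVP in the gas phase. The blind forecast of 22.0 kcal/mol for the barrier in enthalpy above the minimum at the reactant end of the path at ωB97M-V/def2-TZVP//B3LYP-D3(BJ)/def2-SVP in the gas phase came out 0.7 kcal/mol too high, which counts as a hit. For the step from one end to the other, it arrives at a reaction energy that comes to -9.1 kcal/mol between the minima at the two ends of the path, in enthalpy at ωB97M-V/def2-TZVP//B3LYP-D3(BJ)/def2-SVP in the gas phase.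

Next comes the geometry, taking the bond that breaks. This bond begins as C8-S7 at 1.87 Å at the reactant end of the path and stands as C8-S7 at 2.43 Å at the transition state. The forecast of 2.35 Å for C8-S7 came out 0.08 Å too short, which counts as a hit. The new bond settles as C6-N2 at 1.48 Å at the product end of the path, having passed through C6-N2 at 2.28 Å at the transition state. The forecast of 2.15 Å for C6-N2 came out 0.13 Å too short, which counts as a hit.

Lengths alone leave open how far each bond has come, so we need a measure for that: the bond orders are of Wiberg's kind, in the IAO basis and the charges are IAO charges, at B3LYP-D3(BJ)/def2-SVP. Counted this way, the two bonds drawn as forming and breaking stand as C6-N2 with a bond order of 0.27 at the transition state and C8-S7 with a bond order of 0.38. Within the allyl chain, the calculation has C1-C8 with a bond order of 1.43 and C6-C1 with a bond order of 1.53.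

A second view comes from the charges on the two atoms of the old sulfur-nitrogen bond. Sulfur holds 0.89 e on S7 at the reactant end of the path and 0.57 e on S7 at the transition state. Nitrogen holds -0.99 e on N2 at the reactant end of the path and -0.84 e on N2 at the transition state.

Now put the bond orders as shares of the whole change. C8-S7 has made 55% of its change in bond order, and C6-N2 has made 28% of its change in bond order. On average the two forming and breaking bonds stand at 41% of their change in bond order. At the transition state, C8-S7 is further along than C6-N2. Along the path the bonds change in one stage. Finally, the position of the saddle point on the path: the blind forecast that the transition state would be early does not hold: the saddle point is central.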